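Question: what happens, bond by bond, in the step `CC(C)(C)[C:1]1=[C:5](C)[CH2:8][CH:3]=[CH:7][CH2:10]1>>CC(C)(C)[c:1]1[c:5](C)[cH:8][cH:3][cH:7][cH:10]1.[H][H]`, and what does the calculation say of it?

A tert-butyl group sits on C1 and a methyl group on C5, and this doubly bonded pair stands next to the reacting carbons: C1 is bonded to C10, and C5 to C8. C10 and C8 each carry two hydrogens, and H10 on C10 and H8 on C8 are the two that react. The other ring neighbour of C10 is C7, and that of C8 is C3; C3 and C7 are the second doubly bonded pair. The step drawn here, read from left to right, is a loss of dihydrogen from a cyclohexa-1,4-diene to an arene. The reactant is one molecule, a six-membered carbon ring with two double bonds. The product side holds two molecules: the arene `C[c:5]1[cH:8][cH:3][cH:7][cH:10][c:1]1C(C)(C)C`, with its tert-butyl and methyl groups on adjacent ring carbons, and dihydrogen, `[H][H]`. One new bond stands on the product side: H10-H8 forms, between the two hydrogens. Two bonds are gone: C10-H10 and C8-H8 break. In the arene, C10 and C8 each bear one hydrogen. In the reactant, C1-C5 and C3-C7 are double bonds, while C10-C1, C10-C7, C5-C8 and C8-C3 are single; in the arene, all six are drawn as ring bonds of one kind.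

By reaction energy is meant the difference between the separate, relaxed molecules of the two sides; the comparison is of electronic energies in the gas phase; the two levels differ in how the energy is computed, not in the structures: the geometries are those of B3LYP-D3(BJ)/def2-SVP. At B3LYP-D3(BJ)/def2-SVP this step's reaction energy is -2.6 kcal/mol; at B3LYP-D3(BJ)/def2-TZVP it is -4.8 kcal/mol: the reaction energy shifts by -2.2 kcal/mol. Over 117 counted steps of this class, the shift has its median at -1.9 kcal/mol; -2.1 kcal/mol to -1.6 kcal/mol holds eight of ten; among those counted, this step lies under that span. Given a further step of the class, the reaction energy at B3LYP-D3(BJ)/def2-TZVP is estimated as the one at B3LYP-D3(BJ)/def2-SVP less 1.9 kcal/mol, give or take 0.3 kcal/mol, as far as that span reaches from the median; that margin is on the change of level alone. This step by the rule: -2.6 kcal/mol less 1.9 kcal/mol comes to -4.5 kcal/mol; the calculation at B3LYP-D3(BJ)/def2-TZVP has -4.8 kcal/mol; the difference, 0.3 kcal/mol, is inside the margin; since the margin is the span's longer side, a step beyond the end nearer the median can still lie inside it.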